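`c1ccc2c(c1)[c:2]([C@H:4]1[CH2:3][CH2:6][C@@H:8]([CH3:7])[CH2:5][CH2:1]1)cc(n2)C(NN)=O`

The part that moves is the cyclohexane ring C8-C6-C3-C4-C1-C5, with a bond from C5 to C8 completing the six-membered cycle, in this molecule: `c1ccc2c(c1)[c:2]([C@H:4]1[CH2:3][CH2:6][C@@H:8]([CH3:7])[CH2:5][CH2:1]1)cc(n2)C(NN)=O`. C4 carries C2 of a quinoline, and C8 carries the methyl carbon C7. C1 and C3 flank C4, C5 and C6 flank C8, and these four ring carbons bear only hydrogens. The carbohydrazide group sits on the pyridine ring of the quinoline, remote from the cyclohexane. The step is a cyclohexane ring leaving its chair. In the chair, C7 on C8 is equatorial and C2 on C4 is axial. Behind both energies and geometries stands the neural network potential OrbMol v2.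

The forecaster, seeing only the drawing and the motion, began from the two substituents, which lie cis across C4 and C8, and took the axial quinoline as the main source of strain in the starting chair, with the methyl C7 comfortably placed. Its flat ring and the peri hydrogen on the fused benzo ring were judged to press against the axial hydrogens across the cyclohexane and against neighbouring hydrogens, lifting the start above that of an unhindered chair. An unsubstituted ring served as the reference for the climb and for the twist-boat, and part of the axial strain was expected to be released on the way, as C4 flattened and the aryl group swung outward towards an isoclinal or pseudo-equatorial position. An already elevated start, the forecaster reasoned, ought to bring both energies down from the parent values. The methyl on C8 was thought to stay roughly pseudo-equatorial or isoclinal and to add little, perhaps a small penalty from new gauche contacts, while the remote carbohydrazide was treated as a spectator and rotation about the C2-C4 bond as a way to ease contacts along the path. The barrier was accordingly placed a little below that of the parent ring. The twist-boat was placed above the start by less than in the parent, with the relief offsetting some of the intrinsic torsional cost.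

From the chair the ring goes over to a twist-boat. What does the path between them cost? Barriers count from the starting minimum, in gas-phase electronic energy. The ring makes a climb of 10.1 kcal/mol to the saddle point. The barrier belongs to one initial conformer. The step ends 4.0 kcal/mol above its start. The ring's puckering amplitude moves from 0.55 Å through 0.58 Å in the transition structure to 0.79 Å. The twist-boat then faces a barrier of 6.1 kcal/mol for the way back. The potential approximates ωB97M-V with def2-TZVPD. On the barrier the forecaster offered 9.5 kcal/mol, which is 0.6 kcal/mol too low. The guess of 4.0 kcal/mol for end minus start met the computed value. A chair with an axial group need not be the lower of the ring's two chairs. Other ways out of this chair, and the other chair, were not computed.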